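Two bonds have to break in the five-membered ring of `[O:7]=[C:1]1[CH2:2][CH:4]=[C:5](F)[CH2:9]1`: C2-C1 and C9-C1, the two that hold the carbonyl carbon C1 in the ring. C1 departs with O7 as carbon monoxide, `[C-:1]#[O+:7]`, and C1-O7, drawn double in the ring compound, is drawn triple in that small molecule. The other four ring carbons open into the diene `[CH2:2]=[CH:4][C:5](=[CH2:9])F`. C2-C4 rises to a double bond, C5-C9 rises to a double bond, and C4-C5 drops to a single bond, while the fluorine stays on C5.

The saddle point of this step and the minima on both sides were optimised at B3LYP-D3(BJ)/def2-SVP in the gas phase; every other level discussed here is a single point on those geometries. Two questions are open. How high is the barrier to this loss of carbon monoxide, and what is the reaction energy? And how far do these numbers differ from level to level?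

What follows is electronic energy at B3LYP-D3(BJ)/def2-SVP in the gas phase wherever nothing else is named, with each barrier counted from the reactant at its lowest located minimum. For the saddle point, the calculation gives a 52.7 kcal/mol barrier in electronic energy above the reactant at its lowest located minimum at B3LYP-D3(BJ)/def2-SVP in the gas phase. Reactant and products are separated by a reaction energy of 26.3 kcal/mol in electronic energy between the separate, relaxed molecules of the two sides at B3LYP-D3(BJ)/def2-SVP in the gas phase.

Take first the level that keeps the functional of the optimisation and changes the basis set. Single points on those geometries yield a 50.9 kcal/mol barrier in electronic energy above the reactant at its lowest located minimum at B3LYP-D3(BJ)/6-31G(d)//B3LYP-D3(BJ)/def2-SVP in the gas phase. Set against B3LYP-D3(BJ)/def2-SVP, B3LYP-D3(BJ)/6-31G(d)//B3LYP-D3(BJ)/def2-SVP lowers the barrier, counted from the reactant at its lowest located minimum, by 1.8 kcal/mol, both in electronic energy in the gas phase. The two sides of the step now stand at a reaction energy of 26.4 kcal/mol in electronic energy between the separate, relaxed molecules of the two sides at B3LYP-D3(BJ)/6-31G(d)//B3LYP-D3(BJ)/def2-SVP in the gas phase.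

The next level keeps that basis set and takes a second functional. Its computed value is a 54.4 kcal/mol barrier in electronic energy above the reactant at its lowest located minimum at M06-2X/6-31G(d)//B3LYP-D3(BJ)/def2-SVP in the gas phase. Set against B3LYP-D3(BJ)/def2-SVP, M06-2X/6-31G(d)//B3LYP-D3(BJ)/def2-SVP raises the barrier, counted from the reactant at its lowest located minimum, by 1.7 kcal/mol, both in electronic energy in the gas phase. For the two sides, single points on the same geometries yield a reaction energy of 25.5 kcal/mol in electronic energy between the separate, relaxed molecules of the two sides at M06-2X/6-31G(d)//B3LYP-D3(BJ)/def2-SVP in the gas phase.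

A third functional returns to the basis set of the optimisation. The saddle point then stands at a 60.0 kcal/mol barrier in electronic energy above the reactant at its lowest located minimum at PBE0-D3(BJ)/def2-SVP//B3LYP-D3(BJ)/def2-SVP in the gas phase. Set against B3LYP-D3(BJ)/def2-SVP, PBE0-D3(BJ)/def2-SVP//B3LYP-D3(BJ)/def2-SVP raises the barrier, counted from the reactant at its lowest located minimum, by 7.3 kcal/mol, both in electronic energy in the gas phase. Reactant and products are here separated by a reaction energy of 36.9 kcal/mol in electronic energy between the separate, relaxed molecules of the two sides at PBE0-D3(BJ)/def2-SVP//B3LYP-D3(BJ)/def2-SVP in the gas phase.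

The last level differs from that of the optimisation in both functional and basis set. The calculation arrives at a 57.3 kcal/mol barrier in electronic energy above the reactant at its lowest located minimum at ωB97X-D/def2-TZVP//B3LYP-D3(BJ)/def2-SVP in the gas phase. Set against B3LYP-D3(BJ)/def2-SVP, ωB97X-D/def2-TZVP//B3LYP-D3(BJ)/def2-SVP raises the barrier, counted from the reactant at its lowest located minimum, by 4.6 kcal/mol, both in electronic energy in the gas phase. The two sides of the step stand at a reaction energy of 25.1 kcal/mol in electronic energy between the separate, relaxed molecules of the two sides at ωB97X-D/def2-TZVP//B3LYP-D3(BJ)/def2-SVP in the gas phase.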